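`C[C:7]#[CH:9].COCO[BH:5]OCOC`

Look at what sits on the reacting atoms, since that is all a synthetic chemist has to go on at this stage. In the alkyne, the inner carbon C7 carries a methyl group, and the end carbon C9 carries its own hydrogen and nothing else. The boron B5 carries two methoxymethoxy groups, both bound through oxygen, and the hydrogen H5. The reaction as drawn is `C[C:7]#[CH:9].COCO[BH:5]OCOC>>COCO[B:5](OCOC)/[CH:9]=[CH:7]/C`. The step drawn here, read from left to right, is a hydroboration of an alkyne by a free monomeric borane, boron and hydrogen adding to one side over four centres. Reading the two sides against each other, C9-B5 forms, C7-H5 forms and B5-H5 breaks, all in the same step. The bond C9-C7 is drawn triple on the left and double on the right.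

Anyone planning around this step wants one number for the climb, but one saddle point can be quoted in several ways. How high is it? Counted from where? And how much does the answer move when a different method is applied to the same structures?

The setting, unless another is named: electronic energy, ωB97M-V/def2-TZVP//B3LYP-D3(BJ)/def2-SVP, the gas phase, with a barrier measured from the separated molecules. The step has a barrier of 27.0 kcal/mol above the separated molecules, in electronic energy at ωB97M-V/def2-TZVP//B3LYP-D3(BJ)/def2-SVP in the gas phase. The two partners also form a complex at the reactant end of the path, and that minimum is a starting point of its own. Seen from there, the same saddle point has a barrier of 30.1 kcal/mol above the complex of the two partners, in electronic energy at ωB97M-V/def2-TZVP//B3LYP-D3(BJ)/def2-SVP in the gas phase.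

How far apart do the two starting points lie with the method that produced the geometries? Counted from the complex of the two partners the barrier in electronic energy at B3LYP-D3(BJ)/def2-SVP in the gas phase is 5.7 kcal/mol higher than counted from the separated molecules. The depth of the complex is no sharp number here: in a double-zeta basis close partners borrow each other's basis functions, and that lowers both the complex and the transition state by a few kcal/mol against the separated molecules.

Now keep the structures as they are and change only the method. One set of structures, the saddle point and the minima on both sides as optimised at B3LYP-D3(BJ)/def2-SVP, gives a barrier in electronic energy above the separated molecules in the gas phase of 24.7 kcal/mol at B3LYP-D3(BJ)/def2-SVP, 32.7 kcal/mol at B3LYP/6-31G(d), 25.8 kcal/mol at B3LYP-D3(BJ)/6-31G(d), 27.8 kcal/mol at ωB97X-D/def2-TZVP and 27.0 kcal/mol at ωB97M-V/def2-TZVP. Each of these can also be read as a shift against the method that made the geometries. Taking the shifts in turn, with B3LYP-D3(BJ)/def2-SVP as the reference, B3LYP/6-31G(d)//B3LYP-D3(BJ)/def2-SVP gives a barrier, counted from the separated molecules, that is 8.0 kcal/mol higher, in electronic energy in the gas phase. Next, with B3LYP-D3(BJ)/def2-SVP as the reference, B3LYP-D3(BJ)/6-31G(d)//B3LYP-D3(BJ)/def2-SVP gives a barrier, counted from the separated molecules, that is 1.1 kcal/mol higher, in electronic energy in the gas phase. And for the third, with B3LYP-D3(BJ)/def2-SVP as the reference, ωB97X-D/def2-TZVP//B3LYP-D3(BJ)/def2-SVP gives a barrier, counted from the separated molecules, that is 3.1 kcal/mol higher, in electronic energy in the gas phase.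

Where does the step lead? The product is `C/[CH:7]=[CH:9]/[B:5](OCOC)OCOC`, with boron on C9 and the former H5 on C7, and the methyl group still on C7. The step shows a -43.9 kcal/mol reaction energy between the minima at the two ends of the path, in electronic energy at ωB97M-V/def2-TZVP//B3LYP-D3(BJ)/def2-SVP in the gas phase. The path also shows a -44.6 kcal/mol reaction energy between the minima at the two ends of the path, in electronic energy at B3LYP-D3(BJ)/def2-SVP in the gas phase.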